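In `CC(C)c1ccc(-[c:7]2[n:3][n:6][n:9](C)[n:4]2)cc1>>CC(C)c1ccc([C:7]#[N+:4][N-:9]C)cc1.[N:3]#[N:6]` the bonds that have to be broken are C7-N3 and N9-N6, and the bonds that gain order are C7-N4 and N6-N3. The step drawn here, read from left to right, is a loss of dinitrogen from a 2,5-disubstituted tetrazole to a nitrile imine. The reactant is one neutral molecule of two rings, joined by a single bond from C7 to a benzene ring. The tetrazole ring holds five atoms, one carbon and four nitrogens, and runs from C7 through N3, N6, N9 and N4 back to C7. Two of these atoms bear a substituent: C7 carries the benzene ring, and N9 carries a methyl group. N3, N6 and N4 bear none. The benzene ring has one further substituent, an isopropyl group on the carbon para to the one bonded to C7. N4 is the ring atom bonded to both substituted atoms, C7 and N9, while N3 and N6 are bonded to each other and each to one of them. Breaking C7-N3 and N9-N6 cuts the ring at two places and divides its atoms into two sets. Every pair of atoms bonded in the products is already bonded in the reactant, and no new bond between separate atoms forms. N3 and N6 make up the second product, dinitrogen, in which N6-N3 is a triple bond. C7, N4 and N9 stay in one open chain, the nitrile imine, with the benzene ring on C7 and the methyl group on N9. In that chain C7-N4 is a triple bond, N4 bears a formal positive charge, and N9 bears a formal negative charge, with N4 and the methyl carbon as its two neighbours. Both barriers count from the reactant at its lowest located minimum, at B3LYP-D3(BJ)/def2-SVP, with geometries and harmonic frequencies of that level, as an ideal gas at 298.15 K and 1 atm; in this class one molecule passes through the saddle point. A Gibbs free energy of activation adds to the electronic barrier the changes in zero-point energy, thermal enthalpy and, times minus the temperature, entropy. This reaction's barrier: 44.0 kcal/mol in electronic energy, 39.2 kcal/mol in free energy; the correction is -4.8 kcal/mol. By itself the entropy term is -1.7 kcal/mol: on one molecule's way to the saddle point, translation and nearly all rotation stay as they were. Over 197 counted reactions of the class: a median of -4.7 kcal/mol, -5.0 kcal/mol to -4.1 kcal/mol for four in five; here it lies inside that range. For a further reaction of the class: its electronic barrier less 4.7 kcal/mol, margin 0.6 kcal/mol: enough in at least four of five counted reactions. Here: 39.3 kcal/mol with the median correction, 39.2 kcal/mol by the calculation: 0.1 kcal/mol apart, inside the margin.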